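The forecaster thought first of a carbene closing onto its own vinyl group. What do the drawn structures say for certain? The reactant `[H]/[O+]=[C-:3]/[CH:6]=[CH2:8]` carries a protonated oxygen doubly bonded to C3, with a formal negative charge on C3, and C3 is joined to the vinyl carbons C6 and C8. The product `O[C:3]1=[CH:6][CH2:8]1` is a ring of three carbons with the hydroxyl group on C3. The C8-C3 bond forms. C3-C6 rises to a double bond. C8-C6 drops to a single bond, as does the bond from C3 to the oxygen.

How high should the climb be? The forecaster reasoned that a vinyl carbene without the hydroxyl group would close almost freely. It reasoned that the oxygen lone pair should stabilise C3 and make it a weaker acceptor of the alkene electrons. The forecaster held that this donation would have to be partly given up during closure. The small ring was expected to add to the cost, while the step as a whole should still release energy. From these opposing effects the forecaster expected a barrier above the parent case yet easily crossed.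

How close would C8 and C3 stand at the saddle point? The forecaster pictured a separation between that of the open carbene and that of a ring single bond. Where along the path would the saddle point lie? The forecaster judged that a step releasing some energy over such a barrier should have a central transition state.

Now to what has to be known, beginning with geometry. The calculation gives a C8-C3 distance of 1.98 Å at the transition state, and the closed ring has a C8-C3 distance of 1.48 Å at the product end of the path. How far has the bonding changed at that point? For the terms, by bond order is meant the Wiberg bond order in the IAO basis, by charge the IAO charge, at B3LYP-D3(BJ)/def2-SVP. The calculation finds C8-C3 with a bond order of 0.70 at the transition state, alongside C3-C6 with a bond order of 1.73 and C8-C6 with a bond order of 1.17. As a share of the whole change, C8-C3 stands at 67% of its change in bond order. On the course of the events, along the path the bonds change in one stage.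

What of the energies? A convention is needed: the level is M06-2X/def2-TZVP//B3LYP-D3(BJ)/def2-SVP in the gas phase and the energies are given in electronic energy, unless something else is named; a barrier is counted from the minimum at the reactant end of the path. The calculation gives a barrier of 33.3 kcal/mol in electronic energy above the minimum at the reactant end of the path at M06-2X/def2-TZVP//B3LYP-D3(BJ)/def2-SVP in the gas phase. Does the choice of functional matter to that figure? According to the calculation, the same saddle point gives a barrier in electronic energy above the minimum at the reactant end of the path in the gas phase of 32.0 kcal/mol at B3LYP-D3(BJ)/def2-SVP, 36.8 kcal/mol at ωB97M-V/def2-TZVP and 33.3 kcal/mol at M06-2X/def2-TZVP. For the whole step the calculation gives a reaction energy of -15.2 kcal/mol in electronic energy between the minima at the two ends of the path at M06-2X/def2-TZVP//B3LYP-D3(BJ)/def2-SVP in the gas phase.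

Then the verdicts, item by item. On the distance, the blind forecast of 2.05 Å for C8-C3 at the transition state came out 0.07 Å too long, which counts as a hit. On the height of the climb, the blind forecast of 12.0 kcal/mol for the barrier in electronic energy above the minimum at the reactant end of the path at M06-2X/def2-TZVP//B3LYP-D3(BJ)/def2-SVP in the gas phase came out 21.3 kcal/mol too low. On the place of the saddle point along the path, the blind forecast that the transition state would be central does not hold: the saddle point is late.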